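`C/[N:2]=[CH:3]/[C:6]([N+](=O)[O-])=[C:1](C)[CH3:4]>>C[NH:2]/[CH:3]=[C:6](/[N+](=O)[O-])[C:1](C)=[CH2:4]`

`CC(C)[C:6](/[CH:3]=[N:2]/C)=[C:1](C)[CH3:4]>>CC(C)/[C:6](=[CH:3]/[NH:2]C)[C:1](C)=[CH2:4]`

The two reactions shown share their class: either one, taken from left to right as drawn, is a [1,5] sigmatropic shift of hydrogen from a methyl group, cis to the imine carbon and facing the lone pair of nitrogen, to the nitrogen of a 1-azadiene, giving a dienamine.

Both reactions have the same chain of reacting atoms: N2, C3, C6, C1, C4. In each, N2 bears a methyl group, C1 bears a methyl group besides C4, and C4 is a methyl carbon that carries H4. On the left-hand side of both the nitro member and the isopropyl member stands one open-chain molecule, with a double bond between N2 and C3 and another between C6 and C1. On the right-hand side stands one open-chain molecule again, an isomer of the one on the left.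

The same bonds change in both members. H4-N2 forms and H4-C4 breaks. On the right-hand side, N2 bears the former H4 and C4 is a methylene end. C4-C1 rises to a double bond, and C6-C3 rises to a double bond. C3-N2 drops to a single bond, and C1-C6 drops to a single bond.

The one group that is changed stands on C6: a nitro group in the nitro member, an isopropyl group in the isopropyl member. It stands there on both sides, on an atom whose bonds change: C6 is an end of both C1-C6 and C6-C3. C3 lies between C6 and N2, and C1 lies between C6 and C4.

Right-hand side less left-hand side, taken between the reactant and the product, each at its lowest located minimum: that is either member's reaction energy; a difference of 1.0 kcal/mol or less is too close to call; above that, the lower reaction energy is the more negative or less positive one; only the level changes; the reaction energies stay electronic and in the gas phase; the structures of reactants and products were optimised once, at B3LYP-D3(BJ)/def2-SVP, and both levels use them.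

At B3LYP-D3(BJ)/def2-SVP, -4.5 kcal/mol is computed as the reaction energy of the nitro member, 2.7 kcal/mol as that of the isopropyl member: a difference of 7.2 kcal/mol, and the nitro member lies lower.

The nitro member's reaction energy at B3LYP-D3(BJ)/def2-TZVP amounts to -4.7 kcal/mol, the isopropyl member's to 2.6 kcal/mol; the two differ by 7.3 kcal/mol, with the nitro member the lower.

Run the isopropyl member's reaction forwards and the nitro member's backwards, on paper: the energy of that exchange is the isopropyl member's reaction energy less the nitro member's.

The nitro member's reaction energy shifts by -0.2 kcal/mol between B3LYP-D3(BJ)/def2-SVP and B3LYP-D3(BJ)/def2-TZVP; the isopropyl member's shifts by -0.1 kcal/mol; the difference reads +7.2 kcal/mol at B3LYP-D3(BJ)/def2-SVP and +7.3 kcal/mol at B3LYP-D3(BJ)/def2-TZVP and so changes by 0.1 kcal/mol.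

For 57 pairs from 46 reactions of the class, a reaction energy shifts by 0.3 kcal/mol in the median, a difference by 0.2 kcal/mol (sizes only); eight in ten differences change by 0.8 kcal/mol at most; 50 pairs can be ranked at B3LYP-D3(BJ)/def2-SVP, and at B3LYP-D3(BJ)/def2-TZVP the ranking is unchanged in 46, reversed in none and lost, as too close, in 4; this pair is part of that count.

If the pair is a new one of this class, take the difference at B3LYP-D3(BJ)/def2-TZVP to be its value at B3LYP-D3(BJ)/def2-SVP: within 0.8 kcal/mol of that value eight times out of ten; the ranking is kept in 46 of 50 ranked pairs; the 0.2 kcal/mol of a difference compares with 0.3 kcal/mol for a reaction energy on its own: larger, though not double; agreement between the two settings is counted; the accuracy of either level is a separate matter.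

Held against that rule, this pair's difference changes by 0.1 kcal/mol, within the rule's 0.8 kcal/mol; at B3LYP-D3(BJ)/def2-SVP as at B3LYP-D3(BJ)/def2-TZVP, the lower reaction energy belongs to the nitro member.

How often such an estimate holds was counted on some computed cases of the class; for further cases it may hold less often.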